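The forecaster pictured a bicyclic cage on seeing the structures. The step is drawn as `COC[C@H]1[C@H](C(=O)OC)[C@@:3]2(C)[N:2]=[N:1][C@@H:4]1[N:6]=[N:9]2>>COC[C@H]1[C@H](C(=O)OC)[C:3](C)=[N:2][N:1]=[CH:4]1.[N:6]#[N:9]`. C3 and C4 are spanned by three bridges: N9 and N6, N2 and N1, and a two-carbon chain that bears the ester and methoxymethyl groups. C3 also carries the methyl group, and C4 carries a hydrogen. C3-N9 and N6-C4 break, and N9 and N6 leave as dinitrogen. C3-N2 and C4-N1 each rise to a double bond and N1-N2 drops to a single bond, so a six-membered ring stays behind.

The step drawn here, read from left to right, is a retro-Diels-Alder loss of dinitrogen from the bicyclic adduct of an azine and an alkene.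

The forecaster judged the driving force to be enormous. It reasoned that a triple bond would form and that the remaining ring would gain conjugation. The forecaster expected an early transition state because the step was so strongly exergonic. It expected both breaking bonds to be stretched only modestly at that point. The forecaster guessed a free energy barrier from the same argument. The forecaster reasoned that the two bonds need not stretch equally. It expected C3-N9 to be the longer of the two because C3 was quaternary and carried the methyl group. The incipient double bond to N2 should also support the loosening there. N6-C4 should stretch slightly less because C4 bore only a hydrogen and a ring carbon.

Now to the calculation, starting with the energies. On these, energies are given in free energy (low modes after Grimme, 1 M) at ωB97M-V/def2-TZVP//B3LYP-D3(BJ)/def2-SVP in the gas phase, unless something else is named, and a barrier is counted from the reactant at its lowest located minimum. Over the whole step the calculation has a reaction energy in free energy (low modes after Grimme, 1 M) between the separate, relaxed molecules of the two sides at ωB97M-V/def2-TZVP//B3LYP-D3(BJ)/def2-SVP in the gas phase that comes to -50.1 kcal/mol. The climb to the saddle point comes out as a 10.1 kcal/mol barrier in free energy (low modes after Grimme, 1 M) above the reactant at its lowest located minimum at ωB97M-V/def2-TZVP//B3LYP-D3(BJ)/def2-SVP in the gas phase. The blind forecast of 15.0 kcal/mol for the barrier in free energy (low modes after Grimme, 1 M) above the reactant at its lowest located minimum at ωB97M-V/def2-TZVP//B3LYP-D3(BJ)/def2-SVP in the gas phase lies 4.9 kcal/mol over the calculated value.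

Next, the geometry. The saddle point itself is a true one, with a single imaginary frequency of 524i cm-1. The optimised reactant has C3-N9 at 1.49 Å at the reactant end of the path and N6-C4 at 1.48 Å. At the saddle point the structure has C3-N9 at 1.83 Å at the transition state. The forecast of 2.12 Å for C3-N9 is 0.29 Å longer than the calculated value. The other carbon-nitrogen bond comes with N6-C4 at 1.79 Å. The forecast of 2.02 Å for N6-C4 is 0.23 Å longer than the calculated value. C3-N9 at the transition state, 1.83 Å, is longer than N6-C4, 1.79 Å.

The motion over the saddle is shared: C3-N9 makes up 50% of the stretching of the two breaking bonds in the imaginary mode, and N6-C4 makes up 50% of the stretching of the two breaking bonds in the imaginary mode. As for the course of the path, along the path the bonds change in one stage, and along the path C3-N9 and N6-C4 change together.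

The electrons are the last thing to read, and here by bond order is meant the Wiberg bond order in the IAO basis, by charge the IAO charge, at B3LYP-D3(BJ)/def2-SVP. The departing pair begins with N9 with a charge of -0.12 e at the reactant end of the path and N6 with a charge of -0.10 e. The saddle point has N9 with a charge of -0.06 e at the transition state and N6 with a charge of -0.04 e. Within that pair the structure shows an N9-N6 bond order of 2.34. The ring that stays behind shows a C3-N2 bond order of 1.26, a C4-N1 bond order of 1.27 and an N1-N2 bond order of 1.55.

How far have the two breaking bonds come? The bond order of C3-N9 at the transition state, 0.54, and that of N6-C4, 0.59, are about the same. In terms of progress, C3-N9 stands at 43% of its change in bond order at the transition state, and N6-C4 stands at 40% of its change in bond order. On average the two breaking bonds stand at 41% of their change in bond order. The blind forecast that the transition state would be early does not hold: the saddle point is central.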